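Seeing the structures, the first thought goes to what must move: `C1CC1[NH2+:3][BH3-:7].CC(C)(F)[CH:9]=[O:8]>>C1CC1[NH:3][BH2:7].CC(C)(F)[CH2:9][OH:8]`. As drawn, from left to right, this step is a transfer of two hydrogens from an amine borane to a carbonyl group. Partner A is `[BH3-:7][NH2+:3]C1CC1`, which bears N3, H3, H7 and B7, and partner B is `CC(C)(F)[CH:9]=[O:8]`, which bears O8 and C9.

Which atoms are involved? H3 stands on N3 and H7 stands on B7, with N3 and B7 joined to each other. In the aldehyde, C9 is doubly bonded to O8. As drawn, H3 must reach O8 and H7 must reach C9, and the carbon-oxygen bond drops to a single bond.

How would these hydrogens travel? The forecaster pictured H7 going over to C9 as a hydride, while H3 would go over to O8 as a proton.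

What would the groups do to the barrier? The forecaster reasoned that the fluorine on the carbon next to C9 should make C9 more electrophilic. That should favour the hydride half of the transfer and lower the barrier. The forecaster expected the cyclopropyl group on N3 to make that nitrogen somewhat more acidic and to ease the release of H3. The forecaster concluded that the barrier would sit a little below that of a simple amine borane with a simple aldehyde.

What would the transition state look like? The forecaster reasoned that the hydride motion would lead and that the proton motion would lag. B7-H7 should be noticeably stretched there. H3 should still stand closer to N3 than to O8. H3-O8 should remain well above a normal bond length. The forecaster reasoned that so strongly exothermic a step should have no late transition state. It judged that one bond half-broken and the other partly formed would make the transition state central.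

Now the optimised structures, beginning with the bond from boron to H7. The calculation has B7-H7 measuring 1.23 Å at the reactant end of the path, and then B7-H7 measuring 1.36 Å at the transition state. The forecast of 1.42 Å for B7-H7 came out 0.06 Å too long, which counts as a hit.

Where does H7 stand relative to carbon? The scale comes from H7-C9 measuring 1.11 Å at the product end of the path, and the saddle point has H7-C9 measuring 1.41 Å at the transition state.

The other hydrogen comes next. On the nitrogen side the path has H3-N3 measuring 1.03 Å at the reactant end of the path, and then H3-N3 measuring 1.11 Å at the transition state. On the oxygen side the scale comes from H3-O8 measuring 0.97 Å at the product end of the path, and the saddle point has H3-O8 measuring 1.44 Å at the transition state. For this distance to oxygen, the forecast of 1.45 Å for H3-O8 came out 0.01 Å too long, which counts as a hit.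

How far along the path does the transition state stand? For the bonds themselves, the bond orders are of Wiberg's kind, in the IAO basis and the charges are IAO charges, at B3LYP-D3(BJ)/def2-SVP. The heavy-atom framework there has C9-O8 with a bond order of 1.40 at the transition state and B7-N3 with a bond order of 0.88. For H7, passing from B7 to C9, B7-H7 has made 45% of its change in bond order, and H7-C9 has made 42% of its change in bond order. For H3, passing from N3 to O8, H3-O8 has made 23% of its change in bond order, and H3-N3 has made 23% of its change in bond order. On average the four forming and breaking bonds stand at 33% of their change in bond order. The blind forecast that the transition state would be central does not hold: the transition state is early. As for the course of the reaction, the path has a single stage.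

How much charge crosses between the molecules? Partner A has given up 0.28 e of charge at the transition state, and partner B has taken up 0.28 e of charge at the transition state. On the boron atom the calculation has B7 with a charge of -0.35 e at the reactant end of the path and B7 with a charge of -0.17 e at the transition state. The carbonyl carbon carries C9 with a charge of 0.29 e at the reactant end of the path and C9 with a charge of 0.17 e at the transition state. The carbonyl oxygen carries O8 with a charge of -0.40 e at the reactant end of the path and O8 with a charge of -0.56 e at the transition state.

Energies come next, and here the level is ωB97M-V/def2-TZVP//B3LYP-D3(BJ)/def2-SVP in the gas phase, energies are told in electronic energy and a barrier is measured from the separated molecules, save where something else is named. Which pairing of frontier orbitals stands closest? Partner A brings the HOMO of partner A at -7.3 eV at B3LYP-D3(BJ)/def2-SVP, and partner B brings the LUMO of partner B at -1.2 eV at B3LYP-D3(BJ)/def2-SVP. The gap from the HOMO of partner B to the LUMO of partner A at B3LYP-D3(BJ)/def2-SVP, 7.9 eV, is larger than the gap from the HOMO of partner A to the LUMO of partner B at B3LYP-D3(BJ)/def2-SVP, 6.1 eV.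

What does it cost to bring each molecule to its saddle-point shape? The calculation charges an electronic distortion energy of partner A of 15.5 kcal/mol at B3LYP-D3(BJ)/def2-SVP in the gas phase. For the aldehyde the bill is an electronic distortion energy of partner B of 12.9 kcal/mol at B3LYP-D3(BJ)/def2-SVP in the gas phase. Against these stands an electronic interaction energy of -33.9 kcal/mol between the two distorted partners at the transition state at B3LYP-D3(BJ)/def2-SVP in the gas phase.

What remains is the energy of the whole step and the height of its barrier. Between the two sides the calculation finds a reaction energy of -26.3 kcal/mol at ωB97M-V/def2-TZVP//B3LYP-D3(BJ)/def2-SVP in the gas phase, in electronic energy, between the separate, relaxed molecules of the two sides. The climb to the saddle point comes to a 10.6 kcal/mol barrier at ωB97M-V/def2-TZVP//B3LYP-D3(BJ)/def2-SVP in the gas phase, in electronic energy, above the complex of the two partners. The other count gives a 1.3 kcal/mol barrier at ωB97M-V/def2-TZVP//B3LYP-D3(BJ)/def2-SVP in the gas phase, in electronic energy, above the separated molecules. The blind forecast of 21.0 kcal/mol for the barrier in electronic energy above the separated molecules at ωB97M-V/def2-TZVP//B3LYP-D3(BJ)/def2-SVP in the gas phase came out 19.7 kcal/mol too high.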